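The groups at the reacting atoms can be read straight off the drawing: `CC(=O)[N-:4][N+:1](C)=[CH2:2].C=CC[CH:6]=[CH2:3]>>C=CC[C@H:6]1[N:4](C(C)=O)[N:1](C)[CH2:2][CH2:3]1`. Two molecules stand on the left. One is built on a pair of adjacent nitrogens. N4 carries the formal negative charge and an acetyl group, joined through its carbonyl carbon. Its neighbour N1 carries the formal positive charge and a methyl group, and N1 is doubly bonded to C2, a bare methylene end with two hydrogens and no substituent. The other molecule is an open chain of five carbons with a double bond at each end, and one of these double bonds reacts. C3 is the methylene end of that double bond, again with two hydrogens and no substituent. C6 is its inner carbon, with one hydrogen and an allyl group, so the second double bond of the chain stands one methylene group away from C6.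

As drawn, from left to right, this step is a 1,3-dipolar cycloaddition of an azomethine imine to an alkene.

Two bonds form. C2-C3 forms between the two bare methylene ends. N4-C6 forms between the nitrogen with the acetyl group and the alkene carbon with the allyl group. So one new bond joins two carbons that carry only hydrogens beyond the reacting atoms, and the other joins two atoms that each carry a group. C2-N1 drops to a single bond, and C3-C6 drops to a single bond. The nitrogen-nitrogen bond stays in place, and the product is drawn with no formal charges.

Walking round the ring of the product gives N1, C2, C3, C6, N4 and back to N1: five atoms. The methyl group remains on N1, the acetyl group on N4 and the allyl group on C6, while C2 and C3 are now plain ring methylene groups. The far double bond of the allyl group goes through the step unchanged. C6 is the one stereocentre drawn in the product, with its hydrogen, the allyl group, N4 and C3 around it. The saddle point of this step has the endo shape.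

A bond's progress is the share made of its change in Wiberg bond order from end to end of the path; the energies, electronic, in the gas phase, at B3LYP-D3(BJ)/def2-SVP, count from the complex of the two partners. The barrier comes to 13.0 kcal/mol, the reaction energy to -36.3 kcal/mol. At the saddle point C2-C3 measures 2.14 Å (bond order 0.41) and N4-C6 measures 2.41 Å (bond order 0.23). 33%: so far, on the mean, the two forming bonds have come at the saddle point; over 120 steps of the class, computed alike, the median is 31%, and the middle eight tenths run from 27% to 34%: this step lies at the upper edge of that span, within a point of its end. These steps split at their median reaction energy, -37.5 kcal/mol: the more downhill half has its saddle points at a median of 31%, the other half at 32%: within a point of each other: in this class the two halves do not part; this step is of the less downhill half. Three classes, computed alike and ordered by their median reaction energies, each with that median and, behind it, the median of how far the bonds have come at its saddle points: this step's class, 120 steps: -37.5 kcal/mol, 31%; a Wolff rearrangement, 90 steps: -23.2 kcal/mol, 40%; a 1,3-shift of a silyl group from nitrogen to oxygen, 46 steps: +9.2 kcal/mol, 51%. On a next step of this step's class allow for 4 points to either side of the class's median: eight of ten or more of its steps lie within that. At the more reliable ωB97M-V/def2-TZVP the median reaction energy for the Wolff rearrangement would be about -33 kcal/mol in place of -23.2 kcal/mol.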